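The groups on and next to the reacting atoms can be read off the reaction as drawn: `COC(=O)[c:2]1oc(=O)[cH:8][cH:1][cH:4]1.C[C:7]#[CH:6]>>COC(=O)[C@:2]12OC(=O)[C@H:8]([CH:1]=[CH:4]1)[CH:6]=[C:7]2C`. As drawn, from left to right, this step is a Diels-Alder reaction of a 2-pyrone with an alkyne. In the pyrone, C2 carries the methyl ester group and is bonded to the ring oxygen and to C4. C8, at the other end of the diene, carries one hydrogen and stands next to the lactone carbonyl carbon. C1 and C4 lie between these two ends, each with one hydrogen. The alkyne is propyne: C6 is its terminal carbon, with one hydrogen, and C7 carries the methyl group. Two bonds form, C8-C6 and C2-C7. C8-C1 and C4-C2 each drop to a single bond, C1-C4 rises to a double bond, and C6-C7 drops from a triple to a double bond. In the product, C2 is bonded to the ring oxygen, the ester carbon, C4 and C7. C8 keeps its hydrogen and is bonded to C1, C6 and the lactone carbonyl carbon. C2 and C8 are the bridgeheads of a bicycle with three two-atom bridges: the lactone unit, C1-C4 and C6-C7. The zero of every barrier is the separated molecules; all barriers rest on electronic energies from B3LYP-D3(BJ)/def2-SVP; every structure stays as optimised in the gas phase; a solvent model changes the energy alone. The barrier of this step is 18.3 kcal/mol in the gas phase, 19.8 kcal/mol in a conductor-like polarizable continuum model of acetonitrile; that makes a shift of +1.5 kcal/mol. Looking at all 389 counted steps of this class, eight of ten shifts lie from +0.4 kcal/mol to +2.2 kcal/mol, around a median of +1.3 kcal/mol; this step is one of the counted; it lies within that span. If a further step of this class is in question, add 1.3 kcal/mol to the value in the gas phase, and the result estimates that step's barrier in the conductor-like model of acetonitrile; the margin that goes with the estimate is 0.9 kcal/mol, the span's greatest distance from the median; the margin takes up the spread of the shift: how near a continuum model comes to a real solvent is another matter; at 0.9 kcal/mol the margin is over half of the median's 1.3 kcal/mol: the rule says which way the barrier shifts rather than how far. Taking this step as the case, 18.3 kcal/mol plus 1.3 kcal/mol is 19.6 kcal/mol, and the calculation in the conductor-like model of acetonitrile has 19.8 kcal/mol, and that leaves 0.2 kcal/mol, inside the margin; the barrier in the gas phase, left as it is, lies 1.5 kcal/mol from the value computed in the conductor-like model of acetonitrile.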